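Bonds made and bonds broken are where you begin, and the labels in this reaction name every one of them: `[CH3:5][OH:6].CC(C)OC[CH:2]=[O:4]>>[CH2:5]=[O:6].CC(C)OC[CH2:2][OH:4]`. The step drawn here, read from left to right, is an uncatalysed transfer of two hydrogens from an alcohol to a carbonyl group.

What do you have on the left? The alcohol is methanol, `[CH3:5][OH:6]`: a single carbon, C5, bearing three hydrogens, one of them named H5, and joined to O6, which bears H6. The carbonyl partner is an aldehyde, `CC(C)OC[CH:2]=[O:4]`. Its carbonyl carbon C2 carries one hydrogen of its own and a double bond to O4. What else sits at C2? A methylene carbon, and beyond that an ether oxygen bearing an isopropyl group. None of the bonds in that chain stands among the ones that change.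

Which bonds have to go? Two break, H5-C5 and O6-H6, and both lie in the methanol. Which bonds are new? Two form, H5-C2 and H6-O4, and both lie on the aldehyde's carbonyl group. Track each hydrogen and you see that H5 passes from carbon to carbon, while H6 passes from oxygen to oxygen. Between the heavy atoms, C5-O6 rises to a double bond and C2-O4 drops to a single bond. No bond forms between a heavy atom of one molecule and a heavy atom of the other.

And on the right? You have formaldehyde, `[CH2:5]=[O:6]`, whose C5 now bears two hydrogens and a double bond to O6. Beside it stands the alcohol `CC(C)OC[CH2:2][OH:4]`, whose C2 now bears the former H5 and whose O4 now bears the former H6.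

Electronic energies in the gas phase, barriers from the separated molecules; both levels on geometries from B3LYP-D3(BJ)/def2-SVP. This step's barrier is 19.5 kcal/mol at B3LYP-D3(BJ)/def2-SVP and 28.4 kcal/mol at ωB97M-V/def2-TZVP: it moves by +8.9 kcal/mol. That move has a median of +9.0 kcal/mol in its class (38 steps computed alike) and runs from +8.6 kcal/mol to +10.0 kcal/mol in eight of ten: this step lies inside that span. What to allow for on a next step of this class computed alike: 1.0 kcal/mol around the barrier at B3LYP-D3(BJ)/def2-SVP with the class's median added, as in eight of ten or more of these steps. On this step itself 19.5 kcal/mol with the median added gives 28.5 kcal/mol, 0.1 kcal/mol from the 28.4 kcal/mol at ωB97M-V/def2-TZVP: within that allowance.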